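For the step `C[N+:3](C)([CH2:6][C:4](N1CCCC1)=[CH2:5])[O-:2]>>C[N:3](C)[O:2][CH2:5][C:4](N1CCCC1)=[CH2:6]`, which bonds must be made and broken, what stands at the reacting atoms, and where does the step stand in its class? The bond C5-O2 is new on the product side, and the bond C6-N3 is gone from it. As drawn, from left to right, this step is a [2,3]-Meisenheimer rearrangement of an allylic amine oxide. The reactant is an amine oxide, neutral overall, with a formal positive charge on N3 and a formal negative charge on O2. N3 carries two methyl groups besides O2 and the methylene carbon C6. C6 is joined to C4, and C4 is doubly bonded to the methylene end C5. C4 also carries the nitrogen of a saturated five-membered ring, a pyrrolidine. The five reacting atoms are linked in one open chain in the reactant, in the sequence O2, N3, C6, C4, C5. No substituent stands on C5 or on C6 beyond their two hydrogens. The product is an alkoxyamine with no formal charges, in which O2 bears a dimethylamino group. C5 is joined to C4, which carries the ring nitrogen and ends in the methylene C6. In the drawing, C5-C4 drops to a single bond and C4-C6 rises to a double bond. Reaction energies are differences between the reactant and the product, each at its lowest located minimum; one set of geometries, optimised at B3LYP-D3(BJ)/def2-SVP, serves both levels; all energies are electronic energies in the gas phase. This step's reaction energy reads -16.5 kcal/mol at B3LYP-D3(BJ)/def2-SVP and -12.9 kcal/mol at B3LYP-D3(BJ)/def2-TZVP, a shift of +3.6 kcal/mol. In this class, with 91 steps counted, the median shift is +3.5 kcal/mol and eight of ten fall between +2.6 kcal/mol and +4.5 kcal/mol; this step is among those counted and lies inside that span. With a further step of this class in hand, its reaction energy at B3LYP-D3(BJ)/def2-SVP plus 3.5 kcal/mol stands for the one at B3LYP-D3(BJ)/def2-TZVP, allowing 1.0 kcal/mol, that span's farthest reach from its median; that margin is on the change of level alone. This step by the rule: -16.5 kcal/mol plus 3.5 kcal/mol comes to -13.0 kcal/mol; the calculation at B3LYP-D3(BJ)/def2-TZVP has -12.9 kcal/mol; the two values lie 0.1 kcal/mol apart, inside the margin; the rule aside, 3.6 kcal/mol separates the value at B3LYP-D3(BJ)/def2-SVP from the value at B3LYP-D3(BJ)/def2-TZVP.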